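`CC(C)(C)C[C@@:7]1([N:3](C)C)[N:9]=[N:5]1`

Take the two bonds C7-N9 and C7-N5 in `CC(C)(C)C[C@@:7]1([N:3](C)C)[N:9]=[N:5]1>>CC(C)(C)C[C:7][N:3](C)C.[N:9]#[N:5]`: each of them has to break. As drawn, from left to right, this step is a loss of dinitrogen from a diazirine to a carbene. What is the molecule on the left? It is `C[N:3](C)[C:7]1(CC(C)(C)C)[N:9]=[N:5]1`, and it holds a three-membered ring. Which atoms make up that ring? One carbon, C7, and two nitrogens, N9 and N5, which are joined to each other by a double bond. What else sits at C7? You find two substituents on it: the dimethylamino nitrogen N3, which carries two methyl groups, and a methylene carbon, which in turn carries a tert-butyl group. Now look at the right-hand side, where you have two separate molecules. One is the carbene `C[N:3](C)[C:7]CC(C)(C)C`, in which C7 is bonded to N3 and to the methylene carbon and carries no hydrogen. The other is dinitrogen, `[N:9]#[N:5]`, made of N9 and N5, drawn there with a triple bond. Is any bond new on the product side? You can check the drawing atom by atom: no pair of atoms that stands apart on the left is joined on the right. All energies are electronic energies in the gas phase; each reaction energy is taken between the separate, relaxed molecules of the two sides; the geometries come from B3LYP-D3(BJ)/def2-SVP and stay the same at both levels. This step's reaction energy reads -21.0 kcal/mol at B3LYP/def2-SVP and -15.5 kcal/mol at B3LYP-D3(BJ)/def2-SVP, a shift of +5.5 kcal/mol. Over 107 counted steps of this class, the median shift is +3.3 kcal/mol and eight of ten fall between +2.5 kcal/mol and +4.5 kcal/mol; among those counted, this step lies over that span. Given a further step of the class, the reaction energy at B3LYP-D3(BJ)/def2-SVP is estimated as the one at B3LYP/def2-SVP plus 3.3 kcal/mol, with a margin of 1.2 kcal/mol, as far as that span reaches from the median; the margin is on the shift between the two levels alone, not on how accurate either level is. For this step the rule yields -21.0 kcal/mol plus 3.3 kcal/mol, that is -17.7 kcal/mol; at B3LYP-D3(BJ)/def2-SVP the calculation gives -15.5 kcal/mol; the difference, 2.2 kcal/mol, is outside the margin. B3LYP-D3(BJ)/def2-SVP puts this step's reaction energy too high: on the same geometries ωB97M-V/def2-TZVP gives -22.0 kcal/mol.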